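What does it cost to open this four-membered ring, and how long is the breaking bond at the top of the climb?

The step as drawn: `C[Si](C)(C)[C:9]1=[CH:7][C:2](=O)[C@@H:6]1F>>C[Si](C)(C)/[C:9]([CH:7]=[C:2]=O)=[CH:6]\F`.

As drawn, from left to right, this step is an electrocyclic ring opening of a cyclobutenone to a vinylketene.

Reading the structures: the drawn ring holds four carbons. It runs C2, C7, C9, C6 and back to C2, with C7-C9 as its double bond. C2 carries the carbonyl oxygen, C7 a hydrogen, C9 the trimethylsilyl group, and C6 a hydrogen and the fluorine. One bond breaks, C2-C6, and none forms as drawn. The rest is rearrangement: C2-C7 rises to a double bond, C9-C6 rises to a double bond, and C7-C9 drops to a single bond. The fluorine therefore stands on one end of the breaking bond, and the silyl group stands on the ring neighbour of that carbon.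

Open point: how long is C2-C6 at the saddle point? The optimised structures have C2-C6 measuring 1.57 Å at the reactant end of the path and C2-C6 measuring 2.08 Å at the transition state.

Note for later: charges are IAO charges and bond orders are Wiberg bond orders in the IAO basis, at B3LYP-D3(BJ)/def2-SVP. How far along is the breaking bond? The calculation finds a C2-C6 bond order of 0.42 at the transition state, and C2-C6 has covered 56% of the way to its product bond order. And the three other ring bonds? Here the structure has a C2-C7 bond order of 1.34, a C9-C6 bond order of 1.32 and a C7-C9 bond order of 1.40.

Where between reactant and product does this structure lie? This is a central transition state. Along the path the bonds change in one stage.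

Does charge shift on either end of the breaking bond? For C2 the comparison is a charge of 0.35 e on C2 at the reactant end of the path against a charge of 0.36 e on C2 at the transition state. For C6 it is a charge of 0.13 e on C6 at the reactant end of the path against a charge of 0.07 e on C6 at the transition state.

Now the energy. The level is ωB97M-V/def2-TZVP//B3LYP-D3(BJ)/def2-SVP in the gas phase, the energies are given in electronic energy and a barrier is counted from the reactant at its lowest located minimum, unless something else is named. The climb comes out as a 25.3 kcal/mol barrier above the reactant at its lowest located minimum, in electronic energy at ωB97M-V/def2-TZVP//B3LYP-D3(BJ)/def2-SVP in the gas phase.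

Where does the step end? The open-chain product comes with a reaction energy that comes to -1.2 kcal/mol between the reactant and the product, each at its lowest located minimum, in electronic energy at ωB97M-V/def2-TZVP//B3LYP-D3(BJ)/def2-SVP in the gas phase.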